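`Br/[CH:9]=[CH:7]/[CH:6]=[CH2:8].CN1C(=O)[CH:1]=[CH:3]C1=O`

Let us draw the ring in which the bonds change: C1, C3, C9, C7, C6 and C8, six reacting atoms in a ring at the saddle point, and the approach here is endo. On one side we have the diene `[CH2:8]=[CH:6]/[CH:7]=[CH:9]/Br`, with the bromine on C9 and an unsubstituted methylene end at C8. On the other side we have `CN1C(=O)[CH:1]=[CH:3]C1=O`, whose ring double bond is C1-C3, each of these carbons next to a carbonyl group. With the labels written in, the whole step is `Br/[CH:9]=[CH:7]/[CH:6]=[CH2:8].CN1C(=O)[CH:1]=[CH:3]C1=O>>CN1C(=O)[C@H:1]2[CH2:8][CH:6]=[CH:7][C@@H:9](Br)[C@H:3]2C1=O`.

We read the changes off the drawing. C8-C1 forms and C9-C3 forms, so two new bonds close a carbocycle onto the imide ring. C6-C7 rises to a double bond. C8-C6 drops to a single bond, C7-C9 drops to a single bond, and C1-C3 drops to a single bond. In the product `CN1C(=O)[C@@H:3]2[C@H:9](Br)[CH:7]=[CH:6][CH2:8][C@@H:1]2C1=O` the bromine still stands on C9, which is now bonded to C3, and C1, C3 and C9 have become stereocentres.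

Now we want an energy for this, and an energy always comes with a level attached. Our convention on this board: what follows is electronic energy at B3LYP-D3(BJ)/def2-SVP in the gas phase wherever nothing else is named, with each barrier counted from the separated molecules. The saddle point and the minima on both sides were optimised there, and every other level we write down is a single point on those structures.

How high is the climb from the two separate molecules at the geometry's own level? The calculation finds a barrier in electronic energy above the separated molecules at B3LYP-D3(BJ)/def2-SVP in the gas phase that comes to 6.2 kcal/mol. And what does the step give back? For that we write a reaction energy in electronic energy between the separate, relaxed molecules of the two sides at B3LYP-D3(BJ)/def2-SVP in the gas phase that comes to -50.2 kcal/mol.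

What does the barrier become when the dispersion term is left off? We then have a barrier in electronic energy above the separated molecules at B3LYP/def2-SVP//B3LYP-D3(BJ)/def2-SVP in the gas phase that comes to 19.0 kcal/mol. Put as a shift, at B3LYP-D3(BJ)/def2-SVP, in electronic energy, the D3(BJ) dispersion term lowers the barrier, counted from the separated molecules, by 12.8 kcal/mol. Beside it on the board goes a reaction energy in electronic energy between the separate, relaxed molecules of the two sides at B3LYP/def2-SVP//B3LYP-D3(BJ)/def2-SVP in the gas phase that comes to -38.6 kcal/mol.

Next we keep the dispersion term and exchange the basis set. What comes of the barrier then? The single points yield a barrier in electronic energy above the separated molecules at B3LYP-D3(BJ)/6-31G(d)//B3LYP-D3(BJ)/def2-SVP in the gas phase that comes to 6.3 kcal/mol. Against our home level, going from B3LYP-D3(BJ)/def2-SVP to B3LYP-D3(BJ)/6-31G(d)//B3LYP-D3(BJ)/def2-SVP, in electronic energy in the gas phase, moves the barrier, counted from the separated molecules, by 0.1 kcal/mol, which counts as about the same. For the reaction energy we note a reaction energy in electronic energy between the separate, relaxed molecules of the two sides at B3LYP-D3(BJ)/6-31G(d)//B3LYP-D3(BJ)/def2-SVP in the gas phase that comes to -49.3 kcal/mol.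

The remaining level on our board differs in both name and basis set. What do its single points say for the same climb? Here we obtain a barrier in electronic energy above the separated molecules at ωB97X-D/def2-TZVP//B3LYP-D3(BJ)/def2-SVP in the gas phase that comes to 15.2 kcal/mol. Its reaction energy enters the board as a reaction energy in electronic energy between the separate, relaxed molecules of the two sides at ωB97X-D/def2-TZVP//B3LYP-D3(BJ)/def2-SVP in the gas phase that comes to -48.1 kcal/mol. As for the shift, going from B3LYP-D3(BJ)/def2-SVP to ωB97X-D/def2-TZVP//B3LYP-D3(BJ)/def2-SVP, in electronic energy in the gas phase, raises the barrier, counted from the separated molecules, by 9.0 kcal/mol.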